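In the reactant `C[C@@H:3]([N+](=O)[O-])/[CH:5]=[CH:8]\[CH:9]=[CH2:7]` the carbon C3 carries four different things: a methyl group, a nitro group, the hydrogen H3 and the chain that begins at C5. That chain runs on through C8 and C9 to the methylene end C7, with double bonds drawn between C5 and C8 and between C9 and C7. The other reactant, `C[C@H:3]([N+](=O)[O-])/[CH:5]=[CH:8]\[CH:9]=[CH2:7]`, is the mirror image at C3 and has the same connections throughout. Either enantiomer can take either of the two paths compared here.

Both paths change the same bonds. H3-C3 breaks and H3-C7 forms. C3-C5 rises to a double bond and C8-C9 rises to a double bond. C5-C8 drops to a single bond and C9-C7 drops to a single bond. The nitro group and the methyl group stay on C3, which becomes one end of a double bond, and C7 becomes a methyl group. The fork lies in the product alone. The ZZ-alkenes path ends in `[CH3:7]/[CH:9]=[CH:8]\[CH:5]=[C:3](\C)[N+](=O)[O-]` and the EZ-alkenes path in `[CH3:7]/[CH:9]=[CH:8]\[CH:5]=[C:3](/C)[N+](=O)[O-]`; as drawn, these two structures differ in the arrangement of the methyl and nitro groups about the double bond at C3.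

From the structures alone, the forecaster pictured the hydrogen passing from C3 to C7 within a closed cyclic arrangement of the chain atoms. It reasoned that such an arrangement should leave C5 and C7 on the same side of the emerging C8-C9 double bond. The forecaster mistakenly thought that only the ZZ-alkenes product showed this geometry, when in fact both products do. It expected the nitro group to end up on the inner side of the chain on that path, and it judged that the penalty for this should be small. For the EZ-alkenes path the forecaster wrongly assumed a trans relation of C5 and C7, which in its view would require a twisted or partly open transfer with poor contact to C7; C5 and C7 are cis in that path's product, whose E double bond is C3-C5. The forecaster expected that the ZZ-alkenes path would have the lower barrier by a clear margin.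

A convention for the energies comes before any of them: unless something else is named, an energy here is an electronic energy at ωB97M-V/def2-TZVP on geometries from B3LYP-D3(BJ)/def2-SVP in the gas phase, and a barrier is counted from the reactant at its lowest located minimum. On the order of the two barriers, the blind forecast that the ZZ-alkenes path would have the lower barrier does not hold: the barrier in electronic energy above the reactant at its lowest located minimum at ωB97M-V/def2-TZVP//B3LYP-D3(BJ)/def2-SVP in the gas phase on the EZ-alkenes path, 37.8 kcal/mol, is lower than that on the ZZ-alkenes path, 39.3 kcal/mol. As to the size of the separation, the blind forecast of 8.0 kcal/mol for the gap by which the ZZ-alkenes path would lie below the other, both barriers taken in electronic energy above the reactant at its lowest located minimum at ωB97M-V/def2-TZVP//B3LYP-D3(BJ)/def2-SVP in the gas phase, came out 9.5 kcal/mol too large.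

The geometries at the two saddle points can now be taken in turn, with one note on terms: charges are IAO charges and bond orders are Wiberg bond orders in the IAO basis, at B3LYP-D3(BJ)/def2-SVP. On the ZZ-alkenes path the optimised structure places the hydrogen between its two carbons such that H3-C7 at the ZZ-alkenes transition state, 1.40 Å, is shorter than H3-C3, 1.47 Å. On the EZ-alkenes path, H3-C7 at the EZ-alkenes transition state, 1.42 Å, and H3-C3, 1.43 Å, are about the same, and H3-C3 and H3-C7 are about equally far along at the EZ-alkenes transition state. Regarding the place of the saddle point along each path, the transition state is central in both paths.

What do the two transition states share, and where do they part? In the calculation, the two paths are about the same in the H3-C7 distance, the charge on H3, the charge on C3 and the charge on C7, all at the transition state. The bond to the nitro-bearing carbon is the one that distinguishes them: H3-C3 at the EZ-alkenes transition state, 1.43 Å, is shorter than that bond at the ZZ-alkenes transition state, 1.47 Å.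

The product sides differ as well, for the reaction energy in electronic energy between the separate, relaxed molecules of the two sides at ωB97M-V/def2-TZVP//B3LYP-D3(BJ)/def2-SVP in the gas phase on the EZ-alkenes path, -3.8 kcal/mol, is lower than that on the ZZ-alkenes path, -0.4 kcal/mol. At the level of the geometries themselves, the barrier in electronic energy above the reactant at its lowest located minimum at B3LYP-D3(BJ)/def2-SVP in the gas phase on the EZ-alkenes path, 33.3 kcal/mol, and that on the ZZ-alkenes path, 33.5 kcal/mol, are about the same.

That leaves the comparison of barriers from the common zero, where the barrier in electronic energy above the reactant at its lowest located minimum at ωB97M-V/def2-TZVP//B3LYP-D3(BJ)/def2-SVP in the gas phase of the ZZ-alkenes path lies 1.5 kcal/mol above that of the EZ-alkenes path. The computed verdict is limited to the two paths examined: the EZ-alkenes path is favoured over the ZZ-alkenes path, of the paths computed.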